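Notes to self on this cycloaddition. Start from the drawn structures. The diene `[CH2:6]=[CH:7]/[CH:2]=[CH:5]/Cl` is a chain of four carbons, C5, C2, C7 and C6, with a chlorine on the end carbon C5 and a plain methylene end at C6. The alkene partner `[CH2:3]=[CH:8]C(=O)OCC#N` has its double bond between C3 and C8. C8 carries the ester group, whose alkoxy part ends in a cyano group, and C3 is a methylene end. In the product `N#CCOC(=O)[C@@H:8]1[CH2:3][CH2:6][CH:7]=[CH:2][C@@H:5]1Cl` C6-C3 forms and C5-C8 forms. C6-C7, C2-C5 and C3-C8 each drop to a single bond, while C7-C2 rises to a double bond. The chlorine and the ester group end up on neighbouring ring carbons. At the transition state the reacting atoms form a ring of six atoms, in the endo shape, with the ester carbonyl group s-cis to the C3-C8 double bond.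

What would one expect without a computer? The forecaster reasoned that the diene should pay something to reach the s-cis arrangement. It thought that the chlorine should raise the cost of bond making at its end. The forecaster argued that the ester, helped by the cyano group, should ease the addition. For the reaction energy, the forecaster reasoned that two sigma bonds would be gained for two pi bonds lost, which should release a lot of energy. It expected the chlorine and ester side by side to take a bit of that back.

Convention for these notes: energies are given in electronic energy at ωB97M-V/def2-TZVP//B3LYP-D3(BJ)/def2-SVP in the gas phase, unless something else is named, and a barrier is counted from the separated molecules. With that fixed, the saddle point has a barrier of 14.4 kcal/mol in electronic energy above the separated molecules at ωB97M-V/def2-TZVP//B3LYP-D3(BJ)/def2-SVP in the gas phase. On the height of the climb, the blind forecast of 20.0 kcal/mol for the barrier in electronic energy above the separated molecules at ωB97M-V/def2-TZVP//B3LYP-D3(BJ)/def2-SVP in the gas phase came out 5.6 kcal/mol too high. The product side comes out with a -48.2 kcal/mol reaction energy in electronic energy between the separate, relaxed molecules of the two sides at ωB97M-V/def2-TZVP//B3LYP-D3(BJ)/def2-SVP in the gas phase. The blind forecast of -40.0 kcal/mol for the reaction energy in electronic energy between the separate, relaxed molecules of the two sides at ωB97M-V/def2-TZVP//B3LYP-D3(BJ)/def2-SVP in the gas phase came out 8.2 kcal/mol too high.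

Now the same saddle point at the other levels: on the geometries optimised at B3LYP-D3(BJ)/def2-SVP, the saddle point's and those of the minima on both sides, the barrier in electronic energy above the separated molecules in the gas phase comes to 6.2 kcal/mol at B3LYP-D3(BJ)/def2-SVP, 10.8 kcal/mol at M06-2X/6-311+G(d,p), 13.1 kcal/mol at M06-2X/def2-TZVP, 15.8 kcal/mol at ωB97X-D/def2-TZVP and 14.4 kcal/mol at ωB97M-V/def2-TZVP. Counting each against the level of the geometry, in electronic energy in the gas phase, the change from B3LYP-D3(BJ)/def2-SVP to M06-2X/6-311+G(d,p)//B3LYP-D3(BJ)/def2-SVP raises the barrier, counted from the separated molecules, by 4.6 kcal/mol. With the other basis, in electronic energy in the gas phase, the change from B3LYP-D3(BJ)/def2-SVP to M06-2X/def2-TZVP//B3LYP-D3(BJ)/def2-SVP raises the barrier, counted from the separated molecules, by 6.9 kcal/mol. For the remaining functional, in electronic energy in the gas phase, the change from B3LYP-D3(BJ)/def2-SVP to ωB97X-D/def2-TZVP//B3LYP-D3(BJ)/def2-SVP raises the barrier, counted from the separated molecules, by 9.6 kcal/mol.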